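`CCOC(=O)[C:1](=[CH2:2])[C:4](C(=O)OC)=[N+:9]=[N-:3]`

The ethyl ester group sits on C1 and the methyl ester group on C4, and these two carbons are joined by a single bond in the middle of the reacting chain. Besides its ester group and C4, C1 carries the methylene carbon C2 through a double bond; C2 bears two hydrogens and nothing else. Besides its ester group and C1, C4 carries N9 through a double bond, and N9 in turn carries the terminal nitrogen N3. As drawn, N9 has a positive formal charge and N3 a negative one. The atoms C2, C1, C4, N9 and N3 thus form an open chain with a methylene carbon at one end and a nitrogen at the other.

The reaction runs `CCOC(=O)[C:1](=[CH2:2])[C:4](C(=O)OC)=[N+:9]=[N-:3]>>CCOC(=O)[C:1]1=[C:4](C(=O)OC)[N:9]=[N:3][CH2:2]1`. As drawn, from left to right, this step is a 1,5-electrocyclisation of a vinyldiazo compound to a 3H-pyrazole. The product holds a five-membered ring, with two ring carbons that bear the ester groups, one ring methylene group and two adjacent ring nitrogens. Closing that ring takes one new bond, C2-N3, which joins the two ends of the chain. C1-C4 rises to a double bond, and C2-C1 and C4-N9 drop to single bonds. C2 keeps its two hydrogens, C1 and C4 keep their ester groups, and the formal charges on N9 and N3 are gone in the product.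

What is open is the course of this change: how high the barrier is, where the transition state lies, and in how many stages the bonds change. What follows is electronic energy at B3LYP-D3(BJ)/def2-SVP in the gas phase wherever nothing else is named, with each barrier counted from the minimum at the reactant end of the path. By bond order is meant the Wiberg bond order in the IAO basis.

The atoms to look at on the path are C2 and N3, the ends of the new bond. 27% into the stretch of the path in which the bonds change, the electronic energy at B3LYP-D3(BJ)/def2-SVP in the gas phase stands at 23.4 kcal/mol above the minimum at the reactant end of the path; C2-N3 is 2.41 Å long (bond order 0.20).

How high is the barrier of this step? The calculation gives a 29.2 kcal/mol barrier in electronic energy above the minimum at the reactant end of the path at B3LYP-D3(BJ)/def2-SVP in the gas phase. Beside it stands a 29.7 kcal/mol barrier in electronic energy above the minimum at the reactant end of the path at ωB97M-V/def2-TZVP//B3LYP-D3(BJ)/def2-SVP in the gas phase.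

Where on the path does the transition state lie? The transition state comes at 50% of the stretch of the path in which the bonds change, and judged by how far the bond changes have come, the transition state is central.

At which point is the new bond C2-N3 half changed? C2-N3 is half changed at 55% of the stretch of the path in which the bonds change.

In how many stages do the bonds change? Along the path the bonds change in one stage.

The atoms to look at once more are C2 and N3. 96% into the stretch of the path in which the bonds change, the electronic energy at B3LYP-D3(BJ)/def2-SVP in the gas phase stands at 5.6 kcal/mol above the minimum at the reactant end of the path; C2-N3 is 1.59 Å long (bond order 0.95). At 96% of that stretch the path is not yet at its end: the energy there lies 5.6 kcal/mol above the minimum at the product end of the path. The calculation finds a 0.0 kcal/mol reaction energy in electronic energy between the minima at the two ends of the path at B3LYP-D3(BJ)/def2-SVP in the gas phase.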